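`N[CH:1]1[NH:4][C:3](=O)[CH2:2]1>>[H]/[N:4]=[CH:1]/N.O=[C:3]=[CH2:2]`

Of the two ring bonds that must go, the one between the amino-bearing carbon and the methylene carbon and the one between the ring nitrogen and the carbonyl carbon, which has come furthest at the transition state?

As drawn, the reactant `N[CH:1]1[NH:4][C:3](=O)[CH2:2]1` is a four-membered cyclic amide with an amino group on the ring carbon next to the ring nitrogen. It splits into `[H]/[N:4]=[CH:1]/N`, which holds a carbon-nitrogen double bond beside the amino group, and the ketene `O=[C:3]=[CH2:2]`. C1-C2 breaks and N4-C3 breaks.

For the fragments carrying N4 and C3, where the path ends, the product molecules lie side by side in one complex.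

The Wiberg bond orders (IAO basis, at B3LYP-D3(BJ)/def2-SVP) of the bonds that change, each at the reactant end of the path, at the transition state and at the product end: C1-C2 0.95, 0.20, 0.00; N4-C3 1.19, 0.69, 0.02; C2-C3 0.93, 1.44, 1.73; C1-N4 0.97, 1.22, 1.79.

The calculation finds that of the bonds that form or break, C1-C2, which breaks, has come furthest at the transition state, 79% of its change in bond order, and N4-C3, which breaks, least, 43%. C1-C2 joins the amino-bearing ring carbon to the ring methylene group, and N4-C3 is the amide bond of the ring, between the nitrogen with its hydrogen and the carbonyl carbon.

N4-C3 makes up 58% of the stretching of the two breaking bonds in the transition state's imaginary mode (412i cm-1): the largest share.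

The IAO charges on the labelled atoms, at B3LYP-D3(BJ)/def2-SVP, in e, again at the reactant end of the path, the transition state and the product end: C2 -0.34, -0.51, -0.55; C3 0.43, 0.38, 0.45; N4 -0.36, -0.46, -0.54; C1 0.12, 0.20, 0.15.

C2 is the methylene carbon of the ring, bonded to the carbonyl carbon on one side and to the amino-bearing carbon on the other; it is the terminal carbon of the ketene in the product. In the computed charges, among the labelled atoms C2 has become more negative by 0.17 e on the way to the transition state, more than any other.

Of the whole shift in charge on the labelled atoms the larger part lies before the transition state.

The Wiberg orders of an atom's own changing bonds, summed at the reactant end of the path, then at the transition state, then at the product end: C2 (C1-C2 and C2-C3): 1.88, 1.64, 1.73, with a value at the transition state that is neither its lowest nor its highest by as much as 0.10.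

Opening the ring at C1-C2 and N4-C3 costs a barrier in electronic energy above the minimum at the reactant end of the path at ωB97M-V/def2-TZVP//B3LYP-D3(BJ)/def2-SVP in the gas phase that comes to 50.1 kcal/mol.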